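`O=[C:8]([N:1]=[N+:4]=[N-:2])[CH2:6]Oc1ccccc1>>[N:2]#[N:4].O=[C:8]=[N:1][CH2:6]Oc1ccccc1`

`O=[C:8]([N:1]=[N+:4]=[N-:2])[CH2:6]C1OCCO1>>[N:2]#[N:4].O=[C:8]=[N:1][CH2:6]C1OCCO1`

The pair shown is made of two reactions of a single class: from left to right as drawn, a Curtius rearrangement each time.

Both reactions have the same reacting atoms, and the labels C8, N1, N4, N2 and C6 stand for the same positions in each. On the left-hand side of the phenoxy member and of the 1,3-dioxolan-2-yl member stands a single molecule, an acyl azide: the carbonyl carbon C8 carries the azide chain of N1, N4 and N2, with a positive formal charge on N4 and a negative one on N2, and the methylene carbon C6. On the right-hand side stand two molecules: dinitrogen, made up of N2 and N4, and an isocyanate, in which N1 lies between C6 and C8. One bond is new, C6-N1. Two are gone, C6-C8 and N1-N4. C8-N1, drawn single on the left-hand side, rises to a double bond; N4-N2, drawn double there, is triple on the right-hand side, where the formal charges are absent. The one group that is changed is the substituent on C6: in the phenoxy member a benzene ring attached through an oxygen atom, in the 1,3-dioxolan-2-yl member a five-membered ring with two oxygen atoms, attached through the carbon between them. On each side of both reactions this group sits directly on C6, an atom whose bonds change.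

The four numbers rest on the structures optimised in the gas phase; neither the kind of energy nor the level changes: each number is an electronic reaction energy at B3LYP-D3(BJ)/def2-SVP; reaction energies are ranked with their signs, the more negative being the lower, and not ranked at 1.0 kcal/mol or less apart; for both members the reaction energy is taken between the separate, relaxed molecules of the two sides, right-hand side less left-hand side.

The phenoxy member's reaction energy in the gas phase amounts to -47.9 kcal/mol, the 1,3-dioxolan-2-yl member's to -45.8 kcal/mol; the difference comes to 2.1 kcal/mol, and the lower value belongs to the phenoxy member.

For the reaction energy in a conductor-like polarizable continuum model of toluene the calculation returns -47.0 kcal/mol for the phenoxy member and -45.7 kcal/mol for the 1,3-dioxolan-2-yl member; the phenoxy member's reaction energy is the lower of the two, by 1.3 kcal/mol.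

Subtracting the phenoxy member's reaction energy from the 1,3-dioxolan-2-yl member's gives the energy of a formal exchange: the 1,3-dioxolan-2-yl member's reaction forwards, the phenoxy member's backwards.

On going from the gas phase to the conductor-like model of toluene the reaction energy of the phenoxy member shifts by +0.9 kcal/mol, the one of the 1,3-dioxolan-2-yl member by +0.1 kcal/mol; the difference was +2.1 kcal/mol and becomes +1.3 kcal/mol: a change of 0.8 kcal/mol.

In this class, where 297 pairs of 203 reactions are counted, 0.2 kcal/mol is the median size of a difference's change, 0.3 kcal/mol that of a reaction energy's shift; in eight pairs out of ten the change is 0.5 kcal/mol or less; for the 148 pairs that can be ranked in the gas phase, the ranking in the conductor-like model of toluene is the same in 139, reversed in none and too close to call in 9; that count includes this pair.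

In the case of one more pair from this class, the difference in the gas phase is kept as the estimate in the conductor-like model of toluene, with 0.5 kcal/mol either way covering eight cases out of ten; the lower member stays the lower in 139 of 148 pairs that can be ranked; single reaction energies are shifted more, but less than twice as much: 0.3 kcal/mol against 0.2 kcal/mol in the median; the counts compare one setting with the other and give no verdict on the continuum model.

The rule, applied to this pair, misses by 0.8 kcal/mol, outside the 0.5 kcal/mol allowed; the phenoxy member stays the lower member, in the gas phase and in the conductor-like model of toluene.

How often such an estimate holds was counted on some computed cases of the class; for further cases it may hold less often.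

On the same geometries the more reliable ωB97M-V/def2-TZVP gives gas-phase reaction energies of -57.0 kcal/mol for the phenoxy member and -55.1 kcal/mol for the 1,3-dioxolan-2-yl member.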